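In `C=[C:6](N)[C:3](=[O:7])[CH:9]=[C:5](N)N>>C=[C:6](N)[C:5](N)(N)[CH:9]=[C:3]=[O:7]`, C5-C6 has to be made and C3-C6 has to be broken. In this step, as in every member of its class, a carbon-carbon bond forms, a carbon-carbon bond breaks, a carbon-carbon single bond becomes a double bond and a carbon-carbon double bond becomes a single bond; the members are steps that start from one molecule, all from two public data sets and recomputed here. Of a structure only the changing bonds, and which of them have an atom in common, decide on membership; 10 non-hydrogen atoms is the largest member's size. The reactant is an open-chain ketone: its carbonyl carbon C3 is double-bonded to O7 and carries two unsaturated arms. One arm is attached through C6, which bears an amino group and a double bond to a methylene end. The other arm is attached through C9, a carbon with one hydrogen, which is double-bonded to C5, and C5 bears two amino groups. C3, C9 and C5 make a chain of three carbons, and C6 changes its attachment from one end of that chain to the other. C3-C9 rises to a double bond and C5-C9 drops to a single bond. At the saddle point, C3, C5, C6 and C9 form a ring of four atoms, with O7 outside it. The product is a ketene: C3 now bears only C9 and O7, through two double bonds, and C5 has become a saturated carbon that carries C6, C9 and its two amino groups. The new carbon-carbon bond links the carbon bearing one amino group to the carbon bearing two. In this class one molecule passes through the saddle point; level, geometries and harmonic frequencies: B3LYP-D3(BJ)/def2-SVP; an ideal gas, 298.15 K, 1 atm; barriers count from the minimum at the reactant end of the path. From electronic to Gibbs free energy a barrier adds three changes: zero-point energy, thermal enthalpy, and entropy times minus the temperature. This step has an electronic barrier of 64.6 kcal/mol; in free energy it stands at 62.3 kcal/mol: a correction of -2.3 kcal/mol. 812 of this class's steps give a median correction of -2.1 kcal/mol; their middle four fifths span -3.8 kcal/mol to -0.1 kcal/mol; the step told here lies inside that range. With only the electronic barrier of a further step in hand: take off 2.1 kcal/mol, keep 2.0 kcal/mol as margin; at least four of five counted steps lay inside. Here: 64.6 kcal/mol less 2.1 kcal/mol leaves 62.5 kcal/mol, against 62.3 kcal/mol computed: 0.2 kcal/mol apart, inside the margin.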